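The ring in which the bonds change, at the saddle point of `C[C:5]#[N+:6][O-:9].CO/[CH:8]=[CH:2]\C>>CO[C@H:8]1[C:5](C)=[N:6][O:9][C@H:2]1C`, holds five reacting atoms: C5, N6 and O9 of the nitrile oxide and C8 and C2 of the alkene. The nitrile oxide is drawn as an open chain: a methyl group on C5, a triple bond from C5 to N6, and a single bond from N6 to O9, with a formal positive charge on N6 and a formal negative charge on O9. The alkene carries a methoxy group on C8 and a methyl group on C2, and the drawing places these two groups on the same side of the double bond. Each alkene carbon bears one hydrogen. C5 and O9 are the two ends of the three-atom unit, and C8 and C2 are the two carbons that meet them. Two orientations are open to such a pair of partners. The drawn product joins the carbon end of the chain to the methoxy-bearing carbon and the oxygen end to the methyl-bearing carbon. C5-C8 forms, and O9-C2 forms. C8-C2 drops to a single bond. C5-N6 is drawn triple in the reactant and double in the product. N6 and O9 remain neighbours. Every atom of the two reactants ends up in the product, which carries no formal charges. Its five-membered ring runs C8, C5, N6, O9, C2, with the methyl group of C5 outside the ring. In the product, C8 and C2 are the two stereocentres of the ring, each with one hydrogen.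

No structure was relaxed in a solvent: each number there rests on single points at the gas-phase geometries and is set against the gas phase; energies are electronic, at B3LYP-D3(BJ)/def2-SVP, the barrier counted from the complex of the two partners; 0.5 kcal/mol or less counts as about the same. For the step as drawn, the calculation finds a barrier of 20.0 kcal/mol in the gas phase. With the conductor-like model, acetonitrile raises the barrier by 1.0 kcal/mol; toluene raises it by 0.5 kcal/mol: the second counts as about the same as in the gas phase. With SMD, acetonitrile raises the barrier by 1.0 kcal/mol; toluene raises it by 0.8 kcal/mol. The methoxy group on C8 and the methyl group on C2 are spectators of the bond changes as drawn. Which of the two continuum models is used, the conductor-like one or SMD, moves the barrier by no more than 0.5 kcal/mol for either solvent. Charges are IAO charges. The labelled atoms are C5, N6 and O9 of the nitrile oxide and C8 and C2 of the alkene, and at them C5-C8 and O9-C2 form, C8-C2 drops to a single bond, and C5-N6 is drawn triple in the reactant and double in the product. The labelled atoms bear 0.19 e less charge, whatever its sign, at the transition state than at the reactant end of the path. Take 100 steps computed alike whose labelled atoms bear over 0.10 e less charge, signs aside, at the transition state: acetonitrile in the conductor-like model lowers the barrier in 31 of them, leaves it about the same in 38 and raises it in 31; this step is among the 31 with the higher barrier; in SMD acetonitrile raises this step's barrier.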